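In the step `CC[C:8]1=[CH:7][CH:4]=[CH:2]C1.FC(F)[CH:1]=[O:3]>>CC[C@@:8]12C[C@@H:2]([CH:4]=[CH:7]1)[C@H:1](C(F)F)[O:3]2`, the new bonds C2-C1 and C8-O3 have to be made. C1-O3 drops to a single bond, as do C2-C4 and C7-C8, and C4-C7 rises to a double bond. The five-membered ring of the diene carries an ethyl group on C8, and C1 of the aldehyde carries the difluoromethyl group. The step drawn here, read from left to right, is a hetero-Diels-Alder reaction of a diene with a heterodienophile. The saddle point and the minima on both sides were optimised at B3LYP-D3(BJ)/def2-SVP in gas phase; every other level is a single point on those geometries. At the saddle point the reacting atoms form a ring of six atoms, and the arrangement is exo. How high is the barrier at each level? What does each level give for the reaction energy? And how far does each barrier stand from the one at the level of the geometry?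

Energies are given in electronic energy at B3LYP-D3(BJ)/def2-SVP in the gas phase and a barrier is counted from the separated molecules, unless something else is named. The step has a barrier that comes to 7.4 kcal/mol in electronic energy above the separated molecules at B3LYP-D3(BJ)/def2-SVP in the gas phase. The single points on those structures begin with a barrier that comes to 14.6 kcal/mol in electronic energy above the separated molecules at B3LYP/def2-SVP//B3LYP-D3(BJ)/def2-SVP in the gas phase. A second pair of levels brings a barrier that comes to 4.8 kcal/mol in electronic energy above the separated molecules at PBE0-D3(BJ)/def2-SVP//B3LYP-D3(BJ)/def2-SVP in the gas phase and a barrier that comes to 7.8 kcal/mol in electronic energy above the separated molecules at PBE0-D3(BJ)/def2-TZVP//B3LYP-D3(BJ)/def2-SVP in the gas phase. Next stands a barrier that comes to 12.5 kcal/mol in electronic energy above the separated molecules at M06-2X/def2-TZVP//B3LYP-D3(BJ)/def2-SVP in the gas phase, and the remaining level gives a barrier that comes to 13.9 kcal/mol in electronic energy above the separated molecules at ωB97X-D/def2-TZVP//B3LYP-D3(BJ)/def2-SVP in the gas phase.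

Now the reaction energies, in the same order of levels. The optimised minima carry a -19.6 kcal/mol reaction energy in electronic energy between the separate, relaxed molecules of the two sides at B3LYP-D3(BJ)/def2-SVP in the gas phase. The single points begin with a -12.3 kcal/mol reaction energy in electronic energy between the separate, relaxed molecules of the two sides at B3LYP/def2-SVP//B3LYP-D3(BJ)/def2-SVP in the gas phase. The second pair of levels gives a -27.9 kcal/mol reaction energy in electronic energy between the separate, relaxed molecules of the two sides at PBE0-D3(BJ)/def2-SVP//B3LYP-D3(BJ)/def2-SVP in the gas phase and a -21.5 kcal/mol reaction energy in electronic energy between the separate, relaxed molecules of the two sides at PBE0-D3(BJ)/def2-TZVP//B3LYP-D3(BJ)/def2-SVP in the gas phase. Next stands a -19.8 kcal/mol reaction energy in electronic energy between the separate, relaxed molecules of the two sides at M06-2X/def2-TZVP//B3LYP-D3(BJ)/def2-SVP in the gas phase, and the remaining level gives a -17.1 kcal/mol reaction energy in electronic energy between the separate, relaxed molecules of the two sides at ωB97X-D/def2-TZVP//B3LYP-D3(BJ)/def2-SVP in the gas phase.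

What remains is how each barrier stands against the level of the geometry, taken in that same order. For the single point that opens the series, from B3LYP-D3(BJ)/def2-SVP to B3LYP/def2-SVP//B3LYP-D3(BJ)/def2-SVP the barrier, counted from the separated molecules, rises by 7.2 kcal/mol; both barriers are in electronic energy in the gas phase. For one member of the second pair, from B3LYP-D3(BJ)/def2-SVP to PBE0-D3(BJ)/def2-SVP//B3LYP-D3(BJ)/def2-SVP the barrier, counted from the separated molecules, falls by 2.6 kcal/mol; both barriers are in electronic energy in the gas phase. For its other member, from B3LYP-D3(BJ)/def2-SVP to PBE0-D3(BJ)/def2-TZVP//B3LYP-D3(BJ)/def2-SVP the barrier, counted from the separated molecules, moves by 0.4 kcal/mol: the two values count as about the same; both barriers are in electronic energy in the gas phase. The next level in the series stands as follows: from B3LYP-D3(BJ)/def2-SVP to M06-2X/def2-TZVP//B3LYP-D3(BJ)/def2-SVP the barrier, counted from the separated molecules, rises by 5.1 kcal/mol; both barriers are in electronic energy in the gas phase. At the end of the series, from B3LYP-D3(BJ)/def2-SVP to ωB97X-D/def2-TZVP//B3LYP-D3(BJ)/def2-SVP the barrier, counted from the separated molecules, rises by 6.5 kcal/mol; both barriers are in electronic energy in the gas phase.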